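`C[n:6]1[n:5][n:8][c:9](-c2ccc(-c3ncco3)o2)[n:3]1`

A: Look at what sits on the ring atoms. A methyl group stands on N6, and C9 carries a furan ring, which in turn bears an oxazole ring.

B: And the neighbours of those two atoms?

A: N6 is bonded to N5 and N3, C9 to N8 and N3. The tetrazole ring has five atoms, four of them nitrogen. The step as drawn runs `C[n:6]1[n:5][n:8][c:9](-c2ccc(-c3ncco3)o2)[n:3]1>>C[N-:6][N+:3]#[C:9]c1ccc(-c2ncco2)o1.[N:5]#[N:8]`.

B: Which bonds go?

A: C9-N8 breaks and N6-N5 breaks. N5 and N8 leave as `N#N`. What stays is `C[N-:6][N+:3]#[C:9]c1ccc(-c2ncco2)o1`, with C9-N3 drawn as a triple bond and a formal negative charge on N6.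

B: What class is that?

A: As drawn, from left to right, this step is a loss of dinitrogen from a 2,5-disubstituted tetrazole to a nitrile imine.

B: How high is its saddle point, then? Is "the barrier" one number or several? From where is it counted?

A: We fix the terms: barriers are counted from the reactant at its lowest located minimum; unless something else is named they are given in electronic energy, in the gas phase, at ωB97M-V/def2-TZVP//B3LYP-D3(BJ)/def2-SVP. The step then carries a 51.8 kcal/mol barrier in electronic energy above the reactant at its lowest located minimum at ωB97M-V/def2-TZVP//B3LYP-D3(BJ)/def2-SVP in the gas phase.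

B: Now go kind by kind. What does zero-point energy do?

A: Going from electronic energy to electronic energy with zero-point energy at B3LYP-D3(BJ)/def2-SVP in the gas phase lowers the barrier, counted from the reactant at its lowest located minimum, by 3.8 kcal/mol. The barrier of that kind is a 48.0 kcal/mol barrier in electronic energy with zero-point energy above the reactant at its lowest located minimum at ωB97M-V/def2-TZVP//B3LYP-D3(BJ)/def2-SVP in the gas phase.

B: And enthalpy?

A: For enthalpy the step has a 48.7 kcal/mol barrier in enthalpy above the reactant at its lowest located minimum at ωB97M-V/def2-TZVP//B3LYP-D3(BJ)/def2-SVP in the gas phase.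

B: Free energy?

A: The harmonic treatment puts it at a 46.8 kcal/mol barrier in free energy (harmonic, 1 atm) above the reactant at its lowest located minimum at ωB97M-V/def2-TZVP//B3LYP-D3(BJ)/def2-SVP in the gas phase. Going from electronic energy to free energy (harmonic, 1 atm) at B3LYP-D3(BJ)/def2-SVP in the gas phase lowers the barrier, counted from the reactant at its lowest located minimum, by 5.0 kcal/mol.

B: What happens when the low modes are treated apart?

A: With the low modes after Grimme, the step stands at a 47.2 kcal/mol barrier in free energy (low modes after Grimme, 1 atm) above the reactant at its lowest located minimum at ωB97M-V/def2-TZVP//B3LYP-D3(BJ)/def2-SVP in the gas phase.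

B: Those free energies take a pressure as their standard state. What is a standard state?

A: A standard state is the fixed reference, a concentration for a dissolved species or a pressure for a gas, at which a free energy is quoted. On the concentration scale, the harmonic treatment comes to a 46.8 kcal/mol barrier in free energy (harmonic, 1 M) above the reactant at its lowest located minimum at ωB97M-V/def2-TZVP//B3LYP-D3(BJ)/def2-SVP in the gas phase. The Grimme treatment comes to a 47.2 kcal/mol barrier in free energy (low modes after Grimme, 1 M) above the reactant at its lowest located minimum at ωB97M-V/def2-TZVP//B3LYP-D3(BJ)/def2-SVP in the gas phase.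

B: Now the zero. Where else can the count begin?

A: It can begin on the path itself, and from there the step has a 51.8 kcal/mol barrier in electronic energy above the minimum at the reactant end of the path at ωB97M-V/def2-TZVP//B3LYP-D3(BJ)/def2-SVP in the gas phase.

B: Where does the step lead?

A: The step has a 21.7 kcal/mol reaction energy in electronic energy between the minima at the two ends of the path at B3LYP-D3(BJ)/def2-SVP in the gas phase. It has a 24.0 kcal/mol reaction energy in electronic energy between the minima at the two ends of the path at ωB97M-V/def2-TZVP//B3LYP-D3(BJ)/def2-SVP in the gas phase.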